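The reactant `CC(C)C[C:2]1=[CH:4][CH2:1][C:5](=O)[O:3][C@H:8]1C` is a six-membered lactone. C2 carries the isobutyl group and is double-bonded to C4, which bears one hydrogen. C1 is a methylene group lying between C4 and the carbonyl carbon C5. The ring oxygen O3 joins C5 to C8, and C8 carries a methyl group and a hydrogen and is bonded to C2. The reacting atoms therefore have the isobutyl group on one side of the C2-C8 bond and the methyl group on the other.

Two ring bonds are lost: C1-C5 breaks and C8-O3 breaks, and carbon dioxide leaves. In the same step C1-C4 and C2-C8 rise to double bonds, O3-C5 rises to a double bond, and C4-C2 drops to a single bond. The whole change, written for one product, is `CC(C)C[C:2]1=[CH:4][CH2:1][C:5](=O)[O:3][C@H:8]1C>>CC(C)C/[C:2]([CH:4]=[CH2:1])=[CH:8]\C.O=[C:5]=[O:3]`. Both paths share this list of bonds, and the fork lies in the geometry of the diene alone. One path ends in the E-alkene `[CH2:1]=[CH:4]/[C:2](=[CH:8]/C)CC(C)C`, with the methyl group on C8 across the double bond from the vinyl unit and on the side of the isobutyl group. The other ends in the Z-alkene `C=C/C(=C\C)CC(C)C`, with the methyl group on the side of the vinyl unit.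

From these structures one would expect a diene that leaves the ring in a folded form. The forecaster reasoned that the group on C8 pointing into the fold would sit close to the hydrogen on C1. It reasoned that the Z-alkene transition state would put the methyl group in that inside position. The E-alkene transition state would put the hydrogen there and leave the methyl group beside the isobutyl group. The forecaster judged that this contact with the isobutyl group would cost less than a methyl group pushed into the fold. The forecaster expected that the E-alkene path would have the lower barrier, and it expected a gap arising mainly from the inside methyl group.

The level is ωB97M-V/def2-TZVP//B3LYP-D3(BJ)/def2-SVP in the gas phase and the energies are given in electronic energy, unless something else is named; a barrier is counted from the reactant at its lowest located minimum. On the ordering of the two barriers, the blind forecast that the E-alkene path would have the lower barrier holds: the barrier in electronic energy above the reactant at its lowest located minimum at ωB97M-V/def2-TZVP//B3LYP-D3(BJ)/def2-SVP in the gas phase on the E-alkene path, 42.2 kcal/mol, is lower than that on the Z-alkene path, 50.1 kcal/mol. The blind forecast of 2.5 kcal/mol for the gap by which the E-alkene path would lie below the other, both barriers taken in electronic energy above the reactant at its lowest located minimum at ωB97M-V/def2-TZVP//B3LYP-D3(BJ)/def2-SVP in the gas phase, came out 5.4 kcal/mol too small. In the calculation, the barrier in electronic energy above the reactant at its lowest located minimum at ωB97M-V/def2-TZVP//B3LYP-D3(BJ)/def2-SVP in the gas phase of the Z-alkene path lies 7.9 kcal/mol above that of the E-alkene path, and the E-alkene path is favoured over the Z-alkene path, of the paths computed.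

The two transition states can now be taken one at a time, beginning with the breaking bonds C1-C5 and C8-O3. The bond orders are of Wiberg's kind, in the IAO basis and the charges are IAO charges, at B3LYP-D3(BJ)/def2-SVP. Bond by bond, C8-O3 is further along than C1-C5 at the E-alkene transition state, and at the Z-alkene transition state, C8-O3 is further along than C1-C5. As for the place of the saddle point along each path, the transition state is central in both paths. Setting the two structures side by side, the two paths are about the same in the share of its change in bond order that C1-C5 has made, the share of its change in bond order that C8-O3 has made, the charge on C1, the charge on C8, the charge on O3 and the charge on C5, all at the transition state.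

The barrier in electronic energy above the reactant at its lowest located minimum at B3LYP-D3(BJ)/def2-SVP in the gas phase on the E-alkene path, 35.8 kcal/mol, is lower than that on the Z-alkene path, 42.8 kcal/mol. The separated products offer the remaining comparison between the two paths. The reaction energy in electronic energy between the separate, relaxed molecules of the two sides at ωB97M-V/def2-TZVP//B3LYP-D3(BJ)/def2-SVP in the gas phase on the E-alkene path, 4.5 kcal/mol, is lower than that on the Z-alkene path, 5.6 kcal/mol.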